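Start with what sits on the reacting atoms. On one side stands methanol, `[CH3:7][OH:3]`: C7 carries three hydrogens, among them H7, and the oxygen O3, which holds H3. On the other side stands the imine `C[C:9](C)=[N:2]C1CCCC1`: C9 carries two methyl groups, and N2 carries a cyclopentyl ring. The reaction as drawn is `[CH3:7][OH:3].C[C:9](C)=[N:2]C1CCCC1>>[CH2:7]=[O:3].C[CH:9](C)[NH:2]C1CCCC1`.

The step drawn here, read from left to right, is an uncatalysed transfer of two hydrogens from an alcohol to an imine.

H7-C9 and H3-N2 form, while H7-C7 and O3-H3 break. C7-O3 rises to a double bond, and C9-N2 drops to a single bond.

The forecaster reasoned that the two methyl groups would make C9 less electrophilic. It reasoned that methanol would be a poor hydride donor. The forecaster expected a highly ordered transition state because no catalyst would polarize either partner. It concluded that the barrier would be very costly. For the energy balance, the forecaster reasoned that turning methanol into formaldehyde would cost energy. It thought that saturating the imine would return somewhat less than that cost. The step was therefore expected to end slightly uphill.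

The level is ωB97M-V/def2-TZVP//B3LYP-D3(BJ)/def2-SVP in the gas phase and the energies are given in electronic energy, unless something else is named; a barrier is counted from the separated molecules.

For the bare climb, the calculation gives a barrier in electronic energy above the separated molecules at ωB97M-V/def2-TZVP//B3LYP-D3(BJ)/def2-SVP in the gas phase that comes to 28.2 kcal/mol. The blind forecast of 42.0 kcal/mol for the barrier in electronic energy above the separated molecules at ωB97M-V/def2-TZVP//B3LYP-D3(BJ)/def2-SVP in the gas phase was 13.8 kcal/mol too high.

Next comes zero-point energy, and the saddle point shows a barrier in electronic energy with zero-point energy above the separated molecules at ωB97M-V/def2-TZVP//B3LYP-D3(BJ)/def2-SVP in the gas phase that comes to 28.1 kcal/mol. Enthalpy brings a barrier in enthalpy above the separated molecules at ωB97M-V/def2-TZVP//B3LYP-D3(BJ)/def2-SVP in the gas phase that comes to 26.6 kcal/mol. Moving to free energy, the chemist reads a barrier in free energy (harmonic, 1 atm) above the separated molecules at ωB97M-V/def2-TZVP//B3LYP-D3(BJ)/def2-SVP in the gas phase that comes to 42.1 kcal/mol.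

The treatment of low modes after Grimme gives each vibration an entropy between that of a harmonic oscillator and that of a free rotor, closer to the rotor the softer the vibration, while zero-point energy and enthalpy stay harmonic. With that treatment, the calculation has a barrier in free energy (low modes after Grimme, 1 atm) above the separated molecules at ωB97M-V/def2-TZVP//B3LYP-D3(BJ)/def2-SVP in the gas phase that comes to 41.4 kcal/mol. A change of standard state gives a barrier in free energy (harmonic, 1 M) above the separated molecules at ωB97M-V/def2-TZVP//B3LYP-D3(BJ)/def2-SVP in the gas phase that comes to 40.2 kcal/mol. Applied to the Grimme treatment, the same change gives a barrier in free energy (low modes after Grimme, 1 M) above the separated molecules at ωB97M-V/def2-TZVP//B3LYP-D3(BJ)/def2-SVP in the gas phase that comes to 39.5 kcal/mol.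

So far the zero has been the separated molecules. The two partners also form a complex, and the count can start there. From that complex, the computed climb is a barrier in electronic energy above the complex of the two partners at ωB97M-V/def2-TZVP//B3LYP-D3(BJ)/def2-SVP in the gas phase that comes to 38.6 kcal/mol. The same start yields a barrier in free energy (harmonic, 1 atm) above the complex of the two partners at ωB97M-V/def2-TZVP//B3LYP-D3(BJ)/def2-SVP in the gas phase that comes to 39.9 kcal/mol. Counted from the complex of the two partners the barrier in electronic energy at B3LYP-D3(BJ)/def2-SVP in the gas phase is 16.3 kcal/mol higher than counted from the separated molecules. Keep basis-set superposition in mind: with a double-zeta basis, partners that sit close use each other's basis functions, so the complex and the saddle point both come out a few kcal/mol too low relative to the separated molecules.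

The step ends at a reaction energy in electronic energy between the minima at the two ends of the path at ωB97M-V/def2-TZVP//B3LYP-D3(BJ)/def2-SVP in the gas phase that comes to 9.3 kcal/mol. The same two ends give a reaction energy in electronic energy between the minima at the two ends of the path at B3LYP-D3(BJ)/def2-SVP in the gas phase that comes to 11.1 kcal/mol. The separate molecules give a reaction energy in electronic energy between the separate, relaxed molecules of the two sides at ωB97M-V/def2-TZVP//B3LYP-D3(BJ)/def2-SVP in the gas phase that comes to 2.4 kcal/mol. The blind forecast of 4.0 kcal/mol for the reaction energy in electronic energy between the separate, relaxed molecules of the two sides at ωB97M-V/def2-TZVP//B3LYP-D3(BJ)/def2-SVP in the gas phase was 1.6 kcal/mol too high, which counts as a hit.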